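In `[N-:6]=[N+:8]=[O:7].c1ccc(C[C:9]#[CH:1])nc1>>c1ccc(C[c:9]2[n:6][n:8][o:7][cH:1]2)nc1`, C1 of the terminal alkyne carries a hydrogen, and C9 carries a methylene group joined to a pyridine ring at the carbon next to the ring nitrogen. The three-atom partner is nitrous oxide, with N6 at one end, N8 in the middle and O7 at the other end; N6 bears a formal negative charge and N8 a formal positive one. Two bonds form, O7-C1 and N6-C9, and they close a ring of five atoms: C9, N6, N8, O7 and C1. As drawn, from left to right, this step is a 1,3-dipolar cycloaddition of nitrous oxide to an alkyne.

The forecaster reasoned that the linear chain of nitrous oxide was strongly stabilised and that its frontier orbitals were poorly matched to an ordinary alkyne. The forecaster expected both partners to bend out of linearity on the way to the ring. The substituent on C9 would offer no real electronic help and would stand too far off to interfere. The forecaster concluded that these features would raise the barrier. The forecaster expected the exchange of one alkyne pi bond and a weak nitrogen-oxygen pi component for two new bonds to run clearly downhill. The forecaster reasoned that the oxygen-nitrogen single bond of the new ring would hold back the energy released.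

Turning to the calculation, unless the sentence names something else, read every energy as electronic energy at ωB97M-V/def2-TZVP on geometries from B3LYP-D3(BJ)/def2-SVP in the gas phase and every barrier as measured from the separated molecules. The calculation finds a 29.4 kcal/mol barrier above the separated molecules, in electronic energy at ωB97M-V/def2-TZVP//B3LYP-D3(BJ)/def2-SVP in the gas phase for the saddle point. Concerning the height of that saddle point, the blind forecast of 27.0 kcal/mol for the barrier in electronic energy above the separated molecules at ωB97M-V/def2-TZVP//B3LYP-D3(BJ)/def2-SVP in the gas phase came out 2.4 kcal/mol too low.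

Zero-point energy enters next, with a 30.0 kcal/mol barrier above the separated molecules, in electronic energy with zero-point energy at ωB97M-V/def2-TZVP//B3LYP-D3(BJ)/def2-SVP in the gas phase. Enthalpy comes with a 29.4 kcal/mol barrier above the separated molecules, in enthalpy at ωB97M-V/def2-TZVP//B3LYP-D3(BJ)/def2-SVP in the gas phase. The free energy of activation is the difference in Gibbs free energy between the saddle point and the separated molecules in their standard state. Free energy then enters, with a 39.7 kcal/mol barrier above the separated molecules, in free energy (harmonic, 1 atm) at ωB97M-V/def2-TZVP//B3LYP-D3(BJ)/def2-SVP in the gas phase. A different handling of the low modes yields a 40.7 kcal/mol barrier above the separated molecules, in free energy (low modes after Grimme, 1 atm) at ωB97M-V/def2-TZVP//B3LYP-D3(BJ)/def2-SVP in the gas phase. The standard state is the last setting, with a 37.8 kcal/mol barrier above the separated molecules, in free energy (harmonic, 1 M) at ωB97M-V/def2-TZVP//B3LYP-D3(BJ)/def2-SVP in the gas phase and a 38.8 kcal/mol barrier above the separated molecules, in free energy (low modes after Grimme, 1 M) at ωB97M-V/def2-TZVP//B3LYP-D3(BJ)/def2-SVP in the gas phase.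

The same geometries can also be taken to other levels. The barrier in electronic energy above the separated molecules in the gas phase, always with the saddle point and the minima on both sides as optimised at B3LYP-D3(BJ)/def2-SVP, comes to 24.2 kcal/mol at B3LYP-D3(BJ)/def2-SVP, 22.1 kcal/mol at B3LYP-D3(BJ)/6-31G(d), 29.8 kcal/mol at M06-2X/6-311+G(d,p), 26.8 kcal/mol at PBE0-D3(BJ)/def2-TZVP and 29.4 kcal/mol at ωB97M-V/def2-TZVP. Set against the level of the geometries, in electronic energy in the gas phase, the change from B3LYP-D3(BJ)/def2-SVP to B3LYP-D3(BJ)/6-31G(d)//B3LYP-D3(BJ)/def2-SVP lowers the barrier, counted from the separated molecules, by 2.1 kcal/mol. Likewise, in electronic energy in the gas phase, the change from B3LYP-D3(BJ)/def2-SVP to PBE0-D3(BJ)/def2-TZVP//B3LYP-D3(BJ)/def2-SVP raises the barrier, counted from the separated molecules, by 2.6 kcal/mol. In the third comparison, in electronic energy in the gas phase, the change from B3LYP-D3(BJ)/def2-SVP to M06-2X/6-311+G(d,p)//B3LYP-D3(BJ)/def2-SVP raises the barrier, counted from the separated molecules, by 5.6 kcal/mol.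

Beyond the saddle point, the path ends in the product `c1ccc(Cc2conn2)nc1`. The step has a reaction energy that comes to -42.1 kcal/mol between the minima at the two ends of the path, in electronic energy at ωB97M-V/def2-TZVP//B3LYP-D3(BJ)/def2-SVP in the gas phase. The path also shows a reaction energy that comes to -41.0 kcal/mol between the minima at the two ends of the path, in electronic energy at B3LYP-D3(BJ)/def2-SVP in the gas phase. The calculation adds a reaction energy that comes to -45.5 kcal/mol between the separate, relaxed molecules of the two sides, in electronic energy at ωB97M-V/def2-TZVP//B3LYP-D3(BJ)/def2-SVP in the gas phase. The blind forecast of -35.0 kcal/mol for the reaction energy in electronic energy between the separate, relaxed molecules of the two sides at ωB97M-V/def2-TZVP//B3LYP-D3(BJ)/def2-SVP in the gas phase came out 10.5 kcal/mol too high.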